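Let us put the step on the board: `[C@H]12[C@@]3(C#N)CCC4(OCCO4)C2=CO[C@@H]1Cc1c3c[c:7](c(c1)C#C)[O-:8].[CH3:4][Cl:2]>>O1C=C2[C@@H]3[C@H]1Cc1cc([c:7]([O:8][CH3:4])cc1[C@]3(C#N)CCC12OCCO1)C#C.[Cl-:2]`. We read the left side. O8 carries the formal negative charge and is bonded to C7, a carbon of the benzene ring. One neighbour of C7 in that ring bears the ethynyl group, and the other bears a hydrogen. In the chloromethane, C4 bears three hydrogens and Cl2. Now the right side: O8 is bonded to both C7 and C4, and Cl2 stands alone as chloride. Between the two sides, O8-C4 forms and C4-Cl2 breaks. What happens here is a halide displacement at carbon by an aryloxide.

We have one saddle point here, and we ask how high it lies. Which kind of energy do we quote for it? From which zero do we count? We fix a convention for the moment: the scale is gas-phase electronic energy, from the isolated molecules, except where stated. The source of both energies and geometries is OrbMol v2, a neural network potential. In the calculation this saddle point has a barrier of 6.7 kcal/mol, in electronic energy, above the separate molecules. One initial conformer stands behind the barrier.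

Now we leave the bare electronic energy and turn to free energy. In the treatment of low modes after Grimme, each vibration's entropy lies between that of a harmonic oscillator and that of a free rotor, the softer the vibration the closer to the rotor, while zero-point energy and enthalpy stay harmonic. For our step, on the scale of free energy (298 K and 1 atm, Grimme's treatment of low modes), the barrier from the isolated molecules lies 12.0 kcal/mol higher than in electronic energy. On the board we write a barrier of 18.7 kcal/mol, in free energy, above the separate molecules.

What about the zero itself? Two partners offer us two candidates for it, and we ask how far apart they lie. The electronic barrier is 8.6 kcal/mol higher from the complex of the two partners than from the separated molecules. Our second number for the same saddle point is written as a barrier of 15.3 kcal/mol, in electronic energy, above the complex of both partners. Keeping this zero and turning to free energy, we write a barrier of 17.5 kcal/mol, in free energy, above the complex of the two partners. The potential aims to copy ωB97M-V with def2-TZVPD.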